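`COC(=O)[C:9]1=[C:6](C(F)(F)F)[C@H:4]2[CH:5]=[CH:10][C@@H:1]1[C:7](=O)[O:3]2`

A: C1-C7 and C4-O3 are the two bonds that have to break in `COC(=O)[C:9]1=[C:6](C(F)(F)F)[C@H:4]2[CH:5]=[CH:10][C@@H:1]1[C:7](=O)[O:3]2>>O=[C:7]=[O:3].COC(=O)[c:9]1[cH:1][cH:10][cH:5][cH:4][c:6]1C(F)(F)F`, and the drawing marks no bond that has to form.

B: What holds those atoms in the reactant?

A: The reactant holds a six-membered carbon ring with two double bonds. C1 and C4 are its bridgeheads, and the unit of C7 and O3 spans them, with C7 bearing the carbonyl oxygen. C9 carries the ester group and C6 the trifluoromethyl group.

B: And on the right-hand side?

A: C7 and O3 leave as carbon dioxide, and the six ring carbons remain as a benzene ring with the ester group and the trifluoromethyl group on neighbouring atoms. C9-C6 and C10-C5 are drawn double in the reactant; C1-C9, C1-C10, C5-C4 and C4-C6 are drawn single there and belong to the benzene ring on the right. O3-C7 is drawn single on the left and double in carbon dioxide.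

B: Name the step.

A: The step drawn here, read from left to right, is a retro-Diels-Alder loss of carbon dioxide from the bicyclic adduct of a 2-pyrone and an alkyne.

B: Then the open matters are the height of the barrier and the place of the transition state. Walk me along the path.

A: Gladly. The level is B3LYP-D3(BJ)/def2-SVP in the gas phase and the energies are given in electronic energy, unless something else is named; a barrier is counted from the minimum at the reactant end of the path. By bond order is meant the Wiberg bond order in the IAO basis, by charge the IAO charge. Along the path the bonds change in one stage.

B: What are the lengths of C1-C7 and C4-O3 on the way, and where does the energy stand?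

A: 23% into the stretch of the path in which the bonds change, the electronic energy at B3LYP-D3(BJ)/def2-SVP in the gas phase stands at 13.5 kcal/mol above the minimum at the reactant end of the path; C1-C7 is 1.68 Å long (bond order 0.74), C4-O3 is 1.78 Å long (0.63).

B: Where does the transition state lie?

A: The transition state comes at 36% of the stretch of the path in which the bonds change.

B: How high is it?

A: The calculation finds a barrier of 15.9 kcal/mol in electronic energy above the minimum at the reactant end of the path at B3LYP-D3(BJ)/def2-SVP in the gas phase. Beside it stands a barrier of 20.9 kcal/mol in electronic energy above the minimum at the reactant end of the path at ωB97M-V/def2-TZVP//B3LYP-D3(BJ)/def2-SVP in the gas phase.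

B: How far have the bond changes come at that point?

A: Judged by how far the bond changes have come at the transition state, 40% on average (under 40% early, over 60% late), the transition state is central; the per cent of the stretch says where it lies on the way, which is another measure.

B: And C1-C7 and C4-O3 on the other side of the transition state?

A: 99% into the stretch of the path in which the bonds change, the electronic energy at B3LYP-D3(BJ)/def2-SVP in the gas phase stands at 25.0 kcal/mol below the minimum at the reactant end of the path; C1-C7 is 2.39 Å long (bond order 0.07), C4-O3 is 2.34 Å long (0.02). At 99% of that stretch the path is not yet at its end: the energy there lies 28.8 kcal/mol above the minimum at the product end of the path. The step has a reaction energy in electronic energy between the minima at the two ends of the path at B3LYP-D3(BJ)/def2-SVP in the gas phase that comes to -53.8 kcal/mol.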